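The question: in the step `Br[C:4]([CH:2]=[CH2:3])=[CH2:6].O=C1C=CC(=O)[CH:8]=[C:5]1Br>>O=C1C=CC(=O)[C@H:8]2[CH2:6][C:4](Br)=[CH:2][CH2:3][C@@:5]12Br`, how high is the barrier, how long are the two forming bonds at the transition state, and is that transition state early, central or late?

The forecaster thought the ring bearing C5 and C8 would be strongly electron-poor. It reasoned that the two conjugated carbonyl groups and the bromine on C5 should lower the acceptor orbital of that ring.

As drawn, from left to right, this step is a Diels-Alder reaction. Partner A is `[CH2:3]=[CH:2][C:4](=[CH2:6])Br`, which bears C2, C3, C4 and C6, and partner B is `O=C1C=CC(=O)[C:5](Br)=[CH:8]1`, which bears C5 and C8. Two bonds form, C3-C5 and C6-C8. The new ring holds six atoms: C2, C3, C5, C8, C6 and C4. C2-C4 rises to a double bond, while C3-C2, C4-C6 and C5-C8 each drop to a single bond.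

From the first thought, partner A would have to act as the donor. The forecaster reasoned that the bromine on C4 would not much help partner A in that role. It concluded that the barrier should lie below that of an unactivated diene with a simple alkene and above that of a strongly donating diene.

The two forming bonds were expected to be unequal. The forecaster reasoned that C5 would become a quaternary centre bearing bromine. It expected the approach of C3 to that centre to be the harder one, and it expected C3-C5 to form later and stay long at the transition state. C8 would carry no bromine and should be the better acceptor end, and C6 should have the larger coefficient on its side. The forecaster concluded that C6-C8 should be the advanced bond. It argued that so activated a partner B would rule out a late transition state. With one bond advanced and the other still long, the forecaster judged the transition state to be central.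

Now the calculation: energies are given in electronic energy at PBE0-D3(BJ)/def2-TZVP//B3LYP-D3(BJ)/def2-SVP in the gas phase and a barrier is counted from the separated molecules, unless something else is named. The height of the climb comes next. The calculation gives first a 7.2 kcal/mol barrier at B3LYP-D3(BJ)/def2-SVP in the gas phase, in electronic energy, above the separated molecules. Then comes an 8.6 kcal/mol barrier at PBE0-D3(BJ)/def2-TZVP//B3LYP-D3(BJ)/def2-SVP in the gas phase, in electronic energy, above the separated molecules. The blind forecast of 14.0 kcal/mol for the barrier in electronic energy above the separated molecules at PBE0-D3(BJ)/def2-TZVP//B3LYP-D3(BJ)/def2-SVP in the gas phase was 5.4 kcal/mol too high.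

Reshaping the two molecules has its price: the electronic distortion energy of partner A at B3LYP-D3(BJ)/def2-SVP in the gas phase, 20.9 kcal/mol, is larger than that of partner B, 11.7 kcal/mol. Against this cost stands an electronic interaction energy of -25.3 kcal/mol between the two distorted partners at the transition state at B3LYP-D3(BJ)/def2-SVP in the gas phase. The step as a whole comes to a reaction energy of -48.4 kcal/mol at PBE0-D3(BJ)/def2-TZVP//B3LYP-D3(BJ)/def2-SVP in the gas phase, in electronic energy, between the separate, relaxed molecules of the two sides.

Next, the geometry of the saddle point. The path runs in one stage, through a structure with a single imaginary frequency of 467i cm-1. The optimised structure has a C3-C5 distance of 2.40 Å at the transition state. The forecast of 2.50 Å for C3-C5 was 0.10 Å too long, which counts as a hit. The second contact of the ring shows a C6-C8 distance of 2.09 Å; the forecast of 2.12 Å for C6-C8 was 0.03 Å too long, which counts as a hit. The finished bonds show a C3-C5 distance of 1.52 Å at the product end of the path and a C6-C8 distance of 1.55 Å.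

Now the electrons. Bond orders are Wiberg bond orders in the IAO basis and charges are IAO charges, at B3LYP-D3(BJ)/def2-SVP. The frontier orbitals that face each other give this comparison: the gap from the HOMO of partner A to the LUMO of partner B at B3LYP-D3(BJ)/def2-SVP, 2.9 eV, is smaller than the gap from the HOMO of partner B to the LUMO of partner A at B3LYP-D3(BJ)/def2-SVP, 6.4 eV. Charge moves between the molecules on the way up: partner A has given up 0.18 e of charge at the transition state, and partner B has taken up 0.18 e of charge at the transition state.

How far have the bonds come? The saddle point carries a C3-C5 bond order of 0.27 at the transition state and a C6-C8 bond order of 0.44. C3-C5 stands at 27% of its change in bond order, and C6-C8 stands at 45% of its change in bond order. C6-C8 is further along than C3-C5 at the transition state. On average the two forming bonds stand at 36% of their change in bond order at the transition state. The blind forecast that the transition state would be central does not hold: the transition state is early.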